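The bond to make and the bonds that change, named by their labels, are read from this reaction: `Brc1ccc[c:3]([N:8]=[N+:7]=[N-:1])[n:6]1>>Brc1ccc[c:3]2[n:8][n:7][n:1][n:6]12`. As drawn, from left to right, this step is an azide-tetrazole ring closure.

The one bond that has to be made is N6-N1, and no bond on the list breaks outright. The reactant, `[N-:1]=[N+:7]=[N:8][c:3]1cccc(Br)[n:6]1`, is a single molecule built on a pyridine ring: six ring atoms, one of them the nitrogen N6. N6 has two ring neighbours, both carbons. One is C3, which carries the azide group. The other is an unlabelled carbon that carries the bromine. Both substituents therefore stand next to the ring nitrogen, one on each side of it, and the three remaining ring carbons each carry a hydrogen. The azide chain runs from C3 through N8 and N7 to N1. N8 is joined to C3 by a single bond and to N7 by a double bond. N7 carries a formal plus charge. N1, the end of the chain, is double-bonded to N7 and carries a formal minus charge. N6 carries no formal charge as drawn. The chain end and the ring nitrogen are linked through N7, N8 and C3, so a bond between N1 and N6 closes a ring.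

The product, `Brc1ccc[c:3]2[n:8][n:7][n:1][n:6]12`, has the same atoms and a new five-membered ring of C3, N8, N7, N1 and N6, which shares C3 and N6 with the six-membered ring. N6 now bears three ring bonds, to C3, to N1 and to the bromine-bearing carbon. C3-N8 gains double-bond character, and the formal charges drawn on N7 and N1 are gone. The bromine stays on its carbon, next to N6.

Both barriers are electronic energies in the gas phase, counted from the reactant at its lowest located minimum, on geometries from B3LYP-D3(BJ)/def2-SVP. The barrier of this step: 22.7 kcal/mol at B3LYP-D3(BJ)/def2-SVP; 21.7 kcal/mol at ωB97M-V/def2-TZVP; the move, -1.0 kcal/mol. Of its class 355 steps are computed alike: for them that move has a median of -0.4 kcal/mol, and eight of ten lie between -1.0 kcal/mol and +0.8 kcal/mol: this step lies at the lower edge of that span. The class's median move, -0.4 kcal/mol, is small: what counts on a next step of this class computed alike is the allowance: the barrier at B3LYP-D3(BJ)/def2-SVP with the median added came within 1.2 kcal/mol of the barrier at ωB97M-V/def2-TZVP in eight of ten or more of these steps. On this step itself 22.7 kcal/mol with the median added gives 22.3 kcal/mol, 0.6 kcal/mol from the 21.7 kcal/mol at ωB97M-V/def2-TZVP: within that allowance.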